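In `COC/[N:1]=[C:5](\C)[O:6][c:7]1ccccc1>>COC[N:1]([C:5](C)=[O:6])[c:7]1ccccc1`, the bond C7-N1 has to be made and the bond C7-O6 has to be broken.

The step drawn here, read from left to right, is a Chapman rearrangement.

What is the molecule on the left? It is a phenyl imidate. C5 carries a double bond to N1 and a single bond to O6, and O6 carries the phenyl ring through its ring carbon C7.

What is the molecule on the right? It is a tertiary amide and an isomer of the imidate. N1 is bonded to the ring carbon C7 and to C5, and a double bond joins C5 to O6.

How do the reacting atoms lie in the imidate? C7, O6, C5 and N1 form an open chain with C7 and N1 at its ends, and the new bond joins those two ends.

What happens at C5, which belongs to neither the new bond nor the lost one? O6-C5 rises to a double bond, and C5-N1 drops to a single bond.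

What else sits at the reacting atoms? N1 bears a methoxymethyl group, and C5 bears a methyl group. The phenyl ring has no further substituent, and no atom carries a formal charge on either side.

The two reaction energies told here are taken between the reactant and the product, each at its lowest located minimum, as the product side's energy less the reactant side's; throughout this class one molecule becomes another; a single level serves throughout, B3LYP-D3(BJ)/def2-SVP in the gas phase, for geometries and harmonic frequencies too.

For this step the calculation gives a reaction energy of -21.4 kcal/mol in electronic energy and of -20.7 kcal/mol with zero-point energy: its correction is +0.7 kcal/mol.

Every vibration keeps some energy even at absolute zero, its zero-point energy; as many molecules leave as entered, and what changes is how stiff the vibrations are.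

Taking every class together, over 14,077 computed steps in which one molecule becomes another, none larger than 26 non-hydrogen atoms, the median of the corrections is 0.0 kcal/mol and four in five fall between -0.9 kcal/mol and +1.8 kcal/mol; for a step whose class is not counted, that gives: the electronic reaction energy as it stands, margin 1.8 kcal/mol.

The 151 steps counted for this class have their median correction at +0.6 kcal/mol, and four in five of the corrections lie between +0.3 kcal/mol and +0.8 kcal/mol; this step's own correction lies inside that range.

The class's rule gives a further step's reaction energy with zero-point energy as its electronic reaction energy plus 0.6 kcal/mol, give or take 0.3 kcal/mol, as far as that range reaches from the median; neither margin says how accurate a reaction energy is at this level: each measures the spread of the correction.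

This step by the coarser rule: -21.4 kcal/mol unchanged, against -20.7 kcal/mol from the calculation, a gap of 0.7 kcal/mol, inside that rule's margin of 1.8 kcal/mol.

With the class's median instead, -21.4 kcal/mol plus 0.6 kcal/mol makes -20.8 kcal/mol, 0.1 kcal/mol away from the computed -20.7 kcal/mol, inside the class's margin of 0.3 kcal/mol; the nearer estimate is the class's.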